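The ring of six reacting atoms at the saddle point of `C=N[CH:6]([OH:3])[CH:7]=[O:9]>>C=N[C:6](=[O:3])[CH2:7][OH:9]` runs through C6, H6, C7, O9, H3 and O3. In this step, as in every member of its class, a carbon-hydrogen bond forms, a hydrogen-oxygen bond forms, a carbon-hydrogen bond breaks, a hydrogen-oxygen bond breaks, a carbon-oxygen single bond becomes a double bond and a carbon-oxygen double bond becomes a single bond; the members are steps that start from one molecule, all from two public data sets and recomputed here. Membership goes by the changing bonds and by which of them share an atom, not by what else the molecule bears; the largest member has 10 non-hydrogen atoms.

The reactant is a small open-chain hydroxy aldehyde with an imine nitrogen on the carbon that bears the hydroxyl group. C6 bears H6, the hydroxyl group O3-H3, C7 and the imine nitrogen, and that nitrogen holds a methylene end through a carbon-nitrogen double bond. C7 is the aldehyde carbon: it is joined to C6, carries one further hydrogen and is double-bonded to O9. Hydrogen H6 is the link between the two carbons: C6-H6 breaks and C7-H6 forms. Hydrogen H3 is the link between the two oxygens: O3-H3 breaks and O9-H3 forms. C6-O3 rises to a double bond, and C7-O9 drops to a single bond. New in the product are the carbonyl group at C6, which now bears O3, the imine nitrogen and C7, and the hydroxyl group O9-H3 at C7, which now bears two hydrogens, the former H6 among them, beside C6.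

In this class one molecule passes through the saddle point; level, geometries and harmonic frequencies: B3LYP-D3(BJ)/def2-SVP; an ideal gas, 298.15 K, 1 atm; barriers count from the minimum at the reactant end of the path. The Gibbs free energy of activation is the electronic barrier plus the changes in zero-point energy and thermal enthalpy, plus the entropy term, which is minus the temperature times the change in entropy. In electronic energy the barrier is 34.1 kcal/mol, in free energy 31.9 kcal/mol: this step's correction comes to -2.2 kcal/mol. Among 76 steps of this class the correction runs from -4.3 kcal/mol to -2.5 kcal/mol in four cases of five, with -3.2 kcal/mol as its median; the step told here lies over that range. With 3.2 kcal/mol taken off, the electronic barrier met the barrier in free energy within 1.1 kcal/mol in at least four of five counted steps; the same serves for a further step of the class. Applied here the rule yields 30.9 kcal/mol, the calculation 31.9 kcal/mol; that leaves 1.0 kcal/mol, which is inside the margin; the margin is the greater distance from the median to an end of the range, so a step past the end nearer the median may still fall inside it.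

How often such an estimate holds was counted on some computed cases of the class; for further cases it may hold less often.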